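`Fc1cccc([C@:9]23O[C@H:1]([CH:5]=[CH:6]2)[C:7](C(F)(F)F)=[C:2]3C(F)(F)F)c1`

Both reactants have the same bicyclic skeleton, and the drawing already says most of what I need. An oxygen bridge joins C9 and C1. One two-carbon link between those atoms is the unsubstituted double bond C5-C6, with C6 on C9 and C5 on C1. The other link is C2 and C7, a double bond with a trifluoromethyl group on each carbon, C2 on C9 and C7 on C1. C1 carries a hydrogen. C9 carries the group that differs: 3-fluorophenyl in `Fc1cccc([C@@:9]23[CH:6]=[CH:5][C@@H:1](O2)[C:7](C(F)(F)F)=[C:2]3C(F)(F)F)c1`, (methoxycarbonyl)methyl in `COC(=O)C[C@@]12C=C[C@@H](O1)C(C(F)(F)F)=C2C(F)(F)F`.

Two bonds break, C9-C6 and C1-C5. C5 and C6 leave as acetylene, and what stays behind is a furan with both trifluoromethyl groups and the varied group still attached. The whole step, for the 3-fluorophenyl case: `Fc1cccc([C@:9]23O[C@H:1]([CH:5]=[CH:6]2)[C:7](C(F)(F)F)=[C:2]3C(F)(F)F)c1>>Fc1cccc(-[c:9]2o[cH:1][c:7](C(F)(F)F)[c:2]2C(F)(F)F)c1.[CH:6]#[CH:5]`.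

So the change sits right on a reacting atom, at one end of a breaking bond. C1, at the end of the other breaking bond, sits across the oxygen bridge from it. Questions to keep in mind: what does swapping the group on C9 do to the barrier? Does the bond at C9 look different at the transition state? Does the change reach across to the bond at C1?

Convention for all energies in these notes: the level is ωB97M-V/def2-TZVP//B3LYP-D3(BJ)/def2-SVP in the gas phase and the energies are given in electronic energy, unless something else is named; a barrier is counted from the reactant at its lowest located minimum. In the calculation, from the 3-fluorophenyl member to the (methoxycarbonyl)methyl member the barrier in electronic energy above the reactant at its lowest located minimum at ωB97M-V/def2-TZVP//B3LYP-D3(BJ)/def2-SVP in the gas phase goes up by 1.1 kcal/mol, from 39.8 kcal/mol to 40.9 kcal/mol.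

Housekeeping before the transition states: by bond order is meant the Wiberg bond order in the IAO basis, by charge the IAO charge, at B3LYP-D3(BJ)/def2-SVP.

The change stands on C9. The bond to ask about at the start is C9-C6, and here C9-C6 at the transition state of the 3-fluorophenyl member, 2.19 Å, is longer than that bond at the transition state of the (methoxycarbonyl)methyl member, 2.15 Å. Then across the bridge to the bond at C1: C1-C5 at the transition state of the 3-fluorophenyl member, 2.06 Å, is shorter than that bond at the transition state of the (methoxycarbonyl)methyl member, 2.13 Å.

Now each member by itself, the two breaking bonds side by side. For the 3-fluorophenyl member, C1-C5 at the transition state of the 3-fluorophenyl member, 2.06 Å, is shorter than C9-C6, 2.19 Å. For the (methoxycarbonyl)methyl member, C9-C6 at the transition state of the (methoxycarbonyl)methyl member, 2.15 Å, and C1-C5, 2.13 Å, are about the same, and C9-C6 and C1-C5 are about equally far along at the transition state of the (methoxycarbonyl)methyl member.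

Where on the path do these saddle points sit? The transition state is central in both members.

And the charges on the four carbons at the ends of the breaking bonds? The two members are about the same in the charge on C9, the charge on C1, the charge on C5 and the charge on C6, all at the transition state.

Next, where the step ends, with furan and acetylene apart. For the 3-fluorophenyl case the calculation has a reaction energy for the 3-fluorophenyl member of 14.6 kcal/mol in electronic energy between the separate, relaxed molecules of the two sides at ωB97M-V/def2-TZVP//B3LYP-D3(BJ)/def2-SVP in the gas phase. The partner figure is a reaction energy for the (methoxycarbonyl)methyl member of 15.6 kcal/mol in electronic energy between the separate, relaxed molecules of the two sides at ωB97M-V/def2-TZVP//B3LYP-D3(BJ)/def2-SVP in the gas phase.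

For the two barriers straight from the geometry calculation, the barrier in electronic energy above the reactant at its lowest located minimum at B3LYP-D3(BJ)/def2-SVP in the gas phase for the (methoxycarbonyl)methyl member, 36.2 kcal/mol, is higher than that for the 3-fluorophenyl member, 34.0 kcal/mol.

Does a distance at the transition state go along with the barrier here?

In this pair the lower barrier in electronic energy above the reactant at its lowest located minimum at ωB97M-V/def2-TZVP//B3LYP-D3(BJ)/def2-SVP in the gas phase goes with the shorter C1-C5 distance at the transition state.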